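What is the barrier of the step `C1CC12[CH:3]=[CH:8][CH:6]=[CH:7]2.CCOC[CH:4]=[O:2]>>CCOC[C@@H:4]1[C@@H:3]2C3(CC3)[C@@H:7]([CH:6]=[CH:8]2)[O:2]1`, and how many values can that one saddle point carry?

Two new bonds have to be made, C3-C4 and C7-O2. The diene carries C3 and C7 at its ends, and the carbonyl group of the partner brings C4 and O2. C3-C8 drops to a single bond, C6-C7 drops to a single bond, C4-O2 drops to a single bond, and C8-C6 rises to a double bond. The step drawn here, read from left to right, is a hetero-Diels-Alder reaction of a diene with a heterodienophile. The saddle point of the calculation is exo, and its reacting atoms form a ring of six atoms.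

Three questions are open. How high does this saddle point stand? What happens to that height when the kind of energy changes? What happens when the level changes on the same geometries?

The convention comes first: the level is ωB97M-V/def2-TZVP//B3LYP-D3(BJ)/def2-SVP in the gas phase, the energies are given in electronic energy and a barrier is counted from the separated molecules, unless something else is named. The calculation finds a barrier of 23.0 kcal/mol at ωB97M-V/def2-TZVP//B3LYP-D3(BJ)/def2-SVP in the gas phase, in electronic energy, above the separated molecules. This bare electronic value is the starting point for each kind of energy that comes next.

Zero-point energy is the energy of vibration that remains in a molecule at absolute zero. With this term included, the saddle point has a barrier of 25.5 kcal/mol at ωB97M-V/def2-TZVP//B3LYP-D3(BJ)/def2-SVP in the gas phase, in electronic energy with zero-point energy, above the separated molecules. Read as a shift, going from electronic energy to electronic energy with zero-point energy at B3LYP-D3(BJ)/def2-SVP in the gas phase raises the barrier, counted from the separated molecules, by 2.5 kcal/mol.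

Enthalpy is the next kind, and here the step shows a barrier of 24.4 kcal/mol at ωB97M-V/def2-TZVP//B3LYP-D3(BJ)/def2-SVP in the gas phase, in enthalpy, above the separated molecules. As a shift from the bare value, going from electronic energy to enthalpy at B3LYP-D3(BJ)/def2-SVP in the gas phase raises the barrier, counted from the separated molecules, by 1.4 kcal/mol.

Free energy comes next, and its harmonic form gives the same saddle point a barrier of 38.8 kcal/mol at ωB97M-V/def2-TZVP//B3LYP-D3(BJ)/def2-SVP in the gas phase, in free energy (harmonic, 1 atm), above the separated molecules. In shift form, going from electronic energy to free energy (harmonic, 1 atm) at B3LYP-D3(BJ)/def2-SVP in the gas phase raises the barrier, counted from the separated molecules, by 15.8 kcal/mol.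

What becomes of that figure once the low modes are treated differently? The treatment after Grimme gives the step a barrier of 39.4 kcal/mol at ωB97M-V/def2-TZVP//B3LYP-D3(BJ)/def2-SVP in the gas phase, in free energy (low modes after Grimme, 1 atm), above the separated molecules. The matching shift is plain too: going from electronic energy to free energy (low modes after Grimme, 1 atm) at B3LYP-D3(BJ)/def2-SVP in the gas phase raises the barrier, counted from the separated molecules, by 16.4 kcal/mol.

The standard state is the remaining choice among the kinds of energy. With the harmonic form, the step then has a barrier of 36.9 kcal/mol at ωB97M-V/def2-TZVP//B3LYP-D3(BJ)/def2-SVP in the gas phase, in free energy (harmonic, 1 M), above the separated molecules. As a shift, going from electronic energy to free energy (harmonic, 1 M) at B3LYP-D3(BJ)/def2-SVP in the gas phase raises the barrier, counted from the separated molecules, by 13.9 kcal/mol. With the low modes after Grimme, the step has a barrier of 37.5 kcal/mol at ωB97M-V/def2-TZVP//B3LYP-D3(BJ)/def2-SVP in the gas phase, in free energy (low modes after Grimme, 1 M), above the separated molecules. Its shift completes the series: going from electronic energy to free energy (low modes after Grimme, 1 M) at B3LYP-D3(BJ)/def2-SVP in the gas phase raises the barrier, counted from the separated molecules, by 14.5 kcal/mol.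

Now the kind of energy returns to the electronic one, the geometries stay untouched, and the level is exchanged. With the saddle point and the minima on both sides kept as optimised at B3LYP-D3(BJ)/def2-SVP, the barrier in electronic energy above the separated molecules in the gas phase comes to 18.5 kcal/mol at B3LYP-D3(BJ)/def2-SVP, 27.0 kcal/mol at B3LYP/6-31G(d), 19.7 kcal/mol at PBE0-D3(BJ)/def2-TZVP and 23.0 kcal/mol at ωB97M-V/def2-TZVP. Two of these levels can also be set against the one that made the geometries. With B3LYP-D3(BJ)/def2-SVP as the reference, B3LYP/6-31G(d)//B3LYP-D3(BJ)/def2-SVP gives a barrier, counted from the separated molecules, that is 8.5 kcal/mol higher, in electronic energy in the gas phase. Likewise, with B3LYP-D3(BJ)/def2-SVP as the reference, PBE0-D3(BJ)/def2-TZVP//B3LYP-D3(BJ)/def2-SVP gives a barrier, counted from the separated molecules, that is 1.2 kcal/mol higher, in electronic energy in the gas phase.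

Where does the step lead?

The step has a -5.6 kcal/mol reaction energy at ωB97M-V/def2-TZVP//B3LYP-D3(BJ)/def2-SVP in the gas phase, in electronic energy, between the minima at the two ends of the path.

The step shows a -1.2 kcal/mol reaction energy at B3LYP-D3(BJ)/def2-SVP in the gas phase, in electronic energy, between the minima at the two ends of the path.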